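In `C/[CH:7]=[N+:9](/C)[O-:8].CC(=O)[C:2]#[CH:4]>>CC(=O)[C:2]1=[CH:4][C@@H:7](C)[N:9](C)[O:8]1` the bonds to be made are C7-C4 and O8-C2, and no bond breaks outright as drawn. As drawn, from left to right, this step is a 1,3-dipolar cycloaddition of a nitrone to an alkyne. The nitrone has its carbon C7 double-bonded to N9, and C7 bears one methyl group and one hydrogen. N9 bears another methyl group and a formal positive charge, and it is joined to O8, which carries the formal negative charge. The alkyne is terminal: C4 bears a hydrogen, and C2 bears an acetyl group through that group's carbonyl carbon. The C7-N9 bond drops to a single bond, and C4-C2, triple in the alkyne, becomes the double bond of the product. The product is a neutral ring of five atoms, O8, C2, C4, C7 and N9, with both formal charges gone. C7, now bonded to C4, N9, a methyl group and a hydrogen, is a stereocentre, drawn with one configuration. A solvent model enters by single points alone, on the geometries optimised in the gas phase; every barrier is taken from the separated molecules; all barriers rest on electronic energies from B3LYP-D3(BJ)/def2-SVP. This step has a barrier of 3.2 kcal/mol in the gas phase and one of 6.0 kcal/mol in a conductor-like polarizable continuum model of acetonitrile, a shift of +2.8 kcal/mol with the change of medium. Looking at all 473 counted steps of this class, the same change of medium shifts the barrier by +3.8 kcal/mol in the median, and by +2.3 kcal/mol to +5.1 kcal/mol in eight of ten; this step, itself counted, lies within that span. When a further step of the class is taken up, the barrier in the gas phase plus 3.8 kcal/mol serves as the estimate of the one in the conductor-like model of acetonitrile, plus or minus 1.5 kcal/mol (so far does the span reach from its median); the margin tells how well the one medium's barrier can stand in for the other's, nothing on the continuum model's accuracy. Worked through for this step, 3.2 kcal/mol plus 3.8 kcal/mol equals 7.0 kcal/mol; the calculation in the conductor-like model of acetonitrile gives 6.0 kcal/mol, a distance of 1.0 kcal/mol, inside the margin; without the 3.8 kcal/mol of the rule the gap is 2.8 kcal/mol.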